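`O[C:6](O)=[O:8].C=[C:3](C)[NH:4]N`

Student: For this step, how far apart do its two barriers stand, and what margin do I keep on a further step of its class?

Tutor: The bonds change in a ring of four atoms at the saddle point, and those atoms are C3, N4, C6 and O8 of this reaction: `O[C:6](O)=[O:8].C=[C:3](C)[NH:4]N>>C=[C:3](C)[O:8][C:6](O)(O)[NH:4]N`. A carbon-nitrogen bond forms, a carbon-oxygen bond forms, a carbon-nitrogen bond breaks and a carbon-oxygen double bond becomes a single bond: this step and the other members of its class, steps that start from two molecules, taken from a public data set and computed anew, share this pattern of bonds. For the class it counts which bonds change and which of them share an atom, nothing else in the molecules; no member has more than 10 non-hydrogen atoms.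

Look at the two molecules, both neutral as drawn. The one on the left is carbonic acid: C6 is its central carbon, it bears two hydroxyl groups, and it is double-bonded to O8, which carries nothing else. The other is a hydrazine with an alkene carbon on one nitrogen. That carbon, C3, bears a methylene end through its double bond and a methyl group, and its third bond runs to N4. N4 bears one hydrogen and the terminal amino nitrogen.

Four changes link these molecules to the product. N4-C3 breaks. N4-C6 forms, C3-O8 forms, and C6-O8 drops to a single bond. What is new in the product is the oxygen bridge: O8 now joins C3 to C6. C6 now bears four single bonds, to O8, N4 and its two hydroxyl groups, and C3 bears O8 in the place of N4.

In this class two molecules meet at the saddle point; its barriers here are measured from the separated molecules, at B3LYP-D3(BJ)/def2-SVP, on that level's own geometries and harmonic frequencies, each gas ideal at 1 atm, 298.15 K. Three terms lead from the electronic barrier to the free energy of activation: zero-point energy, thermal enthalpy, and minus the temperature times the entropy, each as a change. For this step the calculation gives 59.3 kcal/mol in electronic energy and 70.9 kcal/mol in free energy: its correction is +11.6 kcal/mol. By itself the entropy term is +12.6 kcal/mol: two molecules that moved freely are one unit at the saddle point, and that motion is now vibration. The class is counted over 120 steps: their median correction is +14.0 kcal/mol, and four in five of them fall between +11.8 kcal/mol and +15.4 kcal/mol; the step told here lies under that range. Adding 14.0 kcal/mol to the electronic barrier of each of these steps gave the one in free energy to within 2.2 kcal/mol in at least four cases in five: the margin to keep. Checked on this step itself: 73.3 kcal/mol from the rule, 70.9 kcal/mol from the calculation, a distance of 2.4 kcal/mol, outside the margin.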